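At the reactant end of the path, no bond joins the two reactants, `[N-]=[N+]=Nc1cccc([N+](=O)[O-])c1` and `C=C(C#N)C#N`. The step as drawn is `O=[N+]([O-])c1cccc([N:9]=[N+:6]=[N-:5])c1.N#C[C:4](C#N)=[CH2:7]>>N#C[C:4]1(C#N)[N:9](c2cccc([N+](=O)[O-])c2)[N:6]=[N:5][CH2:7]1`. The step drawn here, read from left to right, is a 1,3-dipolar cycloaddition of an azide to an alkene.

In the azide, N9 is bonded to the benzene ring and to N6, N6 is the central nitrogen with the formal positive charge, and N5 is the terminal nitrogen with the formal negative charge. A nitro group stands meta to the azide on the same ring and is drawn alike on both sides of the arrow. In the alkene, C4 bears both cyano groups and C7 is a methylene end with two hydrogens. The labels fix the pairing: N9, the nitrogen that carries the ring, meets C4, and the terminal N5 meets C7. Two bonds therefore form, and N9-C4 and N5-C7 are the new bonds. In the drawing, C4-C7 drops to a single bond and N9-N6 drops to a single bond. The product holds a five-membered ring, running through C4, N9, N6, N5 and C7, and the formal charges of the azide unit are gone from it. C4 keeps both cyano groups in that ring, and N9 keeps the benzene ring.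

The two new bonds are followed here by their lengths and bond orders, and by bond order is meant the Wiberg bond order in the IAO basis, by charge the IAO charge. What follows is electronic energy at B3LYP-D3(BJ)/def2-SVP in the gas phase, with each barrier counted from the complex of the two partners, wherever nothing else is named.

Attention goes to the pair N9 and C4 and to the pair N5 and C7. 2% into the stretch of the path in which the bonds change, the electronic energy at B3LYP-D3(BJ)/def2-SVP in the gas phase stands at 6.6 kcal/mol above the complex of the two partners; N9-C4 is 2.65 Å long (bond order 0.03), N5-C7 is 2.48 Å long (0.08).

Where on this stretch does the transition state lie? The transition state lies at 43% of the stretch of the path in which the bonds change. The calculation assigns this saddle point a barrier that comes to 19.1 kcal/mol in electronic energy above the complex of the two partners at B3LYP-D3(BJ)/def2-SVP in the gas phase. Recomputed on the same geometry, the step has a barrier that comes to 24.1 kcal/mol in electronic energy above the complex of the two partners at ωB97M-V/def2-TZVP//B3LYP-D3(BJ)/def2-SVP in the gas phase.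

How far have the two forming bonds come at that saddle point? At the transition state the two forming bonds stand, on average, at 38% of their change in bond order; under 40% counts as early and over 60% as late, so it is early; the per cent of the stretch measures something else, the place on the way. Which of N9-C4 and N5-C7 has come further there? N5-C7 is further along than N9-C4 at the transition state.

Do the two bonds change together or one after the other? Along the path N9-C4 lags behind N5-C7. In figures, N5-C7 is half changed at 42% of the stretch of the path in which the bonds change, and N9-C4 is half changed at 69% of that stretch. The path runs in one stage.

The same two pairs, N9 with C4 and N5 with C7, are the atoms to look at again. 96% into the stretch of the path in which the bonds change, the electronic energy at B3LYP-D3(BJ)/def2-SVP in the gas phase stands at 0.4 kcal/mol above the complex of the two partners; N9-C4 is 1.63 Å long (bond order 0.82), N5-C7 is 1.48 Å long (0.99). At 96% of that stretch the path is not yet at its end: the energy there lies 8.7 kcal/mol above the minimum at the product end of the path. The calculation gives the step a reaction energy of -8.3 kcal/mol in electronic energy between the minima at the two ends of the path at B3LYP-D3(BJ)/def2-SVP in the gas phase.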